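A: Look at `Fc1cc(F)cc(-c2cn[c:2]([N:5]=[N+:4]=[N-:9])[n:1]c2)c1>>Fc1cc(F)cc(-c2cn[c:2]3[n:5][n:4][n:9][n:1]3c2)c1`. The azide group is attached through N5 to C2, and N1 is the ring nitrogen next to C2. The difluorophenyl group sits on the ring carbon para to C2.

B: Which bond has to form?

A: N1-N9 forms, joining the terminal azide nitrogen to the ring nitrogen. The drawn product has a five-membered ring of four nitrogens and one carbon, fused to the six-membered ring.

A: The step drawn here, read from left to right, is an azide-tetrazole ring closure.

B: What would one expect from the structures alone?

A: The forecaster reasoned that the azide would have to bend from its straight line to let N9 reach N1. The forecaster argued that an electron-poor ring would make N1 a weaker nucleophile and would raise the barrier.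

B: And at the end of the step?

A: The forecaster expected the closed form to end below the azide. The forecaster argued that the electron-poor ring would pull the balance back toward the azide.

B: How high is the climb?

A: Energies are given in electronic energy at ωB97M-V/def2-TZVP//B3LYP-D3(BJ)/def2-SVP in the gas phase, unless something else is named, and a barrier is counted from the reactant at its lowest located minimum. The calculation finds a 24.3 kcal/mol barrier in electronic energy above the reactant at its lowest located minimum at ωB97M-V/def2-TZVP//B3LYP-D3(BJ)/def2-SVP in the gas phase. The blind forecast of 22.0 kcal/mol for the barrier in electronic energy above the reactant at its lowest located minimum at ωB97M-V/def2-TZVP//B3LYP-D3(BJ)/def2-SVP in the gas phase was 2.3 kcal/mol too low.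

B: Start from that bare electronic energy and add terms. What comes with zero-point energy?

A: Next comes a 23.7 kcal/mol barrier in electronic energy with zero-point energy above the reactant at its lowest located minimum at ωB97M-V/def2-TZVP//B3LYP-D3(BJ)/def2-SVP in the gas phase.

B: And what is the enthalpy of activation?

A: It is the heat that the molecule must take up, at constant pressure, to reach the saddle point. Here the step has a 23.1 kcal/mol barrier in enthalpy above the reactant at its lowest located minimum at ωB97M-V/def2-TZVP//B3LYP-D3(BJ)/def2-SVP in the gas phase.

B: Which way does that move it?

A: Going from electronic energy to enthalpy at B3LYP-D3(BJ)/def2-SVP in the gas phase lowers the barrier, counted from the reactant at its lowest located minimum, by 1.2 kcal/mol.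

B: What comes next?

A: The harmonic treatment yields a 24.5 kcal/mol barrier in free energy (harmonic, 1 atm) above the reactant at its lowest located minimum at ωB97M-V/def2-TZVP//B3LYP-D3(BJ)/def2-SVP in the gas phase. A change of standard state brings a 24.5 kcal/mol barrier in free energy (harmonic, 1 M) above the reactant at its lowest located minimum at ωB97M-V/def2-TZVP//B3LYP-D3(BJ)/def2-SVP in the gas phase. The treatment of low modes gives a 24.3 kcal/mol barrier in free energy (low modes after Grimme, 1 atm) above the reactant at its lowest located minimum at ωB97M-V/def2-TZVP//B3LYP-D3(BJ)/def2-SVP in the gas phase. Its partner at the other standard state is a 24.3 kcal/mol barrier in free energy (low modes after Grimme, 1 M) above the reactant at its lowest located minimum at ωB97M-V/def2-TZVP//B3LYP-D3(BJ)/def2-SVP in the gas phase.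

B: The path has a reactant end too. What is counted from there?

A: That end is a starting point of its own, and there the step has a 24.3 kcal/mol barrier in electronic energy above the minimum at the reactant end of the path at ωB97M-V/def2-TZVP//B3LYP-D3(BJ)/def2-SVP in the gas phase.

B: Where does the step lead?

A: The path ends with a 1.6 kcal/mol reaction energy in electronic energy between the minima at the two ends of the path at ωB97M-V/def2-TZVP//B3LYP-D3(BJ)/def2-SVP in the gas phase. The step also has a 1.5 kcal/mol reaction energy in electronic energy between the separate, relaxed molecules of the two sides at ωB97M-V/def2-TZVP//B3LYP-D3(BJ)/def2-SVP in the gas phase. The calculation shows a 6.9 kcal/mol reaction energy in electronic energy between the minima at the two ends of the path at B3LYP-D3(BJ)/def2-SVP in the gas phase. The blind forecast of -3.0 kcal/mol for the reaction energy in electronic energy between the separate, relaxed molecules of the two sides at ωB97M-V/def2-TZVP//B3LYP-D3(BJ)/def2-SVP in the gas phase was 4.5 kcal/mol too low.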